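`C[Se][C@H]1C[C@@H:8]2[CH:9]=[N:1][C@@:2]1(c1ccccc1)[N:5]=[N:4]2`

Bonds to track in this step: C2-N5 and N4-C8, both drawn in `C[Se][C@H]1C[C@@H:8]2[CH:9]=[N:1][C@@:2]1(c1ccccc1)[N:5]=[N:4]2>>C[Se][C@H]1C[CH:8]=[CH:9][N:1]=[C:2]1c1ccccc1.[N:4]#[N:5]`.

As drawn, from left to right, this step is a retro-Diels-Alder loss of dinitrogen from the bicyclic adduct of an azine and an alkene.

Left side, one molecule: a bicycle with C2 and C8 as bridgeheads and three bridges of two atoms each. One bridge is N5 and N4, double-bonded to each other, with N5 on C2 and N4 on C8. The second is N1 and C9, also double-bonded, with N1 on C2 and C9 on C8. The third is two unlabelled carbons: a methylene on C8 and, on C2, a ring carbon with one hydrogen and a methylseleno group.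

Right side, two molecules: dinitrogen, made of N4 and N5, and a single six-membered ring containing N1, which keeps the phenyl group on C2.

C2-N5 breaks and N4-C8 breaks. No pair of atoms on the right is a new pair: every bond there already joins the same two atoms on the left. What is new is bond multiplicity. N5-N4 rises to a triple bond. C2-N1 rises to a double bond, C9-N1 drops to a single bond, and C8-C9 rises to a double bond.

At the reacting atoms: C2 has four neighbours on the left, none of them hydrogen, namely N1, N5, the phenyl carbon and the selenium-bearing carbon. C8 and C9 carry one hydrogen each, N1 none. C2 and C8 are drawn as stereocentres on the left, and neither is one on the right.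

The comparison is of electronic energies in the gas phase; reaction energies are differences between the separate, relaxed molecules of the two sides; one set of geometries, optimised at B3LYP-D3(BJ)/def2-SVP, serves both levels. For this step the calculation gives a reaction energy of -38.8 kcal/mol at B3LYP-D3(BJ)/def2-SVP and of -44.4 kcal/mol at B3LYP-D3(BJ)/def2-TZVP: a shift of -5.6 kcal/mol. In this class, with 538 steps counted, the median shift is -5.9 kcal/mol and eight of ten fall between -6.4 kcal/mol and -5.3 kcal/mol; among those counted, this step lies inside that span. For a further step of this class, take 5.9 kcal/mol off its reaction energy at B3LYP-D3(BJ)/def2-SVP to estimate the one at B3LYP-D3(BJ)/def2-TZVP, with a margin of 0.6 kcal/mol, as far as that span reaches from the median; it is the shift's spread that the margin measures: how near either level comes to the true value is another matter. Worked on this step, -38.8 kcal/mol less 5.9 kcal/mol makes -44.7 kcal/mol, against -44.4 kcal/mol at B3LYP-D3(BJ)/def2-TZVP, 0.3 kcal/mol away, inside the margin.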